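Exam question: for the step `C[C:2]1=[CH:8][S:5][C@H:4]1C1CC1>>C/[C:2]([CH:8]=[S:5])=[CH:4]\C1CC1`, how high is the barrier at each of the three levels of theory applied to its saddle point, and what is the reaction energy at each?

S5-C4 is the one bond that has to break, and its loss opens the four-membered ring made of C2, C8, S5 and C4. No new bond forms between atoms that were apart. S5-C8 rises to a double bond, C2-C4 rises to a double bond, and C8-C2 drops to a single bond. The methyl group stays on C2 and the cyclopropyl ring stays on C4. C4, a stereocentre in the reactant, ends up as a doubly bonded carbon of an open chain. As drawn, from left to right, this step is a four-electron ring opening of a 2H-thiete.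

The saddle point and the minima on both sides were optimised at B3LYP-D3(BJ)/def2-SVP, and each other level is a single point on those structures. The level is B3LYP-D3(BJ)/def2-SVP in the gas phase, the energies are given in electronic energy and a barrier is counted from the reactant at its lowest located minimum, unless something else is named. Two questions are open. How far does the barrier differ from that of the geometry's own level when the functional changes and the basis set stays? And how far does it differ when the basis set changes as well?

Take first the level that keeps the basis set. With B3LYP-D3(BJ)/def2-SVP as the reference, ωB97X-D/def2-SVP//B3LYP-D3(BJ)/def2-SVP gives a barrier, counted from the reactant at its lowest located minimum, that is 6.0 kcal/mol higher, in electronic energy in the gas phase. Now the level that also carries the other basis set. With B3LYP-D3(BJ)/def2-SVP as the reference, ωB97X-D/6-311+G(d,p)//B3LYP-D3(BJ)/def2-SVP gives a barrier, counted from the reactant at its lowest located minimum, that is 4.9 kcal/mol higher, in electronic energy in the gas phase.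

With the shifts in hand, what are the barriers themselves, in the same order of levels? The step faces a 19.5 kcal/mol barrier at B3LYP-D3(BJ)/def2-SVP in the gas phase, in electronic energy, above the reactant at its lowest located minimum. Next comes a 25.5 kcal/mol barrier at ωB97X-D/def2-SVP//B3LYP-D3(BJ)/def2-SVP in the gas phase, in electronic energy, above the reactant at its lowest located minimum. Then comes a 24.4 kcal/mol barrier at ωB97X-D/6-311+G(d,p)//B3LYP-D3(BJ)/def2-SVP in the gas phase, in electronic energy, above the reactant at its lowest located minimum.

The two ends of the path remain: how does the product stand against the reactant at these levels, again in the same order? The calculation finds a -10.7 kcal/mol reaction energy at B3LYP-D3(BJ)/def2-SVP in the gas phase, in electronic energy, between the reactant and the product, each at its lowest located minimum. Next comes a -5.4 kcal/mol reaction energy at ωB97X-D/def2-SVP//B3LYP-D3(BJ)/def2-SVP in the gas phase, in electronic energy, between the reactant and the product, each at its lowest located minimum. Then comes a -5.9 kcal/mol reaction energy at ωB97X-D/6-311+G(d,p)//B3LYP-D3(BJ)/def2-SVP in the gas phase, in electronic energy, between the reactant and the product, each at its lowest located minimum.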